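`FC(F)(F)[C:3]1=[C:1](c2ccccn2)[CH2:9][C:7](=[O:5])[CH2:6]1`

Note to self on this one. The reactant has a five-membered ring. C7 carries the carbonyl oxygen O5 and sits between two methylene carbons, C6 and C9. C6 is bonded to C3, which bears the trifluoromethyl group. C9 is bonded to C1, which bears the pyridyl group, and C1 and C3 share the ring double bond.

The step as drawn: `FC(F)(F)[C:3]1=[C:1](c2ccccn2)[CH2:9][C:7](=[O:5])[CH2:6]1>>[O+:5]#[C-:7].FC(F)(F)[C:3]([C:1](c1ccccn1)=[CH2:9])=[CH2:6]`

As drawn, from left to right, this step is a cheletropic loss of carbon monoxide from a cyclic ketone to a diene.

C9-C7 and C6-C7 break in the same step, and C7 leaves with O5. C9-C1 rises to a double bond, C3-C6 rises to a double bond, and C1-C3 drops to a single bond.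

What should that cost? The forecaster pictured the two bonds at C7 lengthening in one concerted motion. It expected the carbonyl group to have to rotate toward the geometry of carbon monoxide. The pyridyl group should extend conjugation into the forming diene and should ease the barrier a little. The trifluoromethyl group should also stabilise the diene. Carbon monoxide should be a very stable product. The forecaster reasoned that two sigma bonds are traded for one new pi bond plus the third bond of the carbon-oxygen triple. It expected the products to end below the reactant.

Now the climb. Unless something else is named, an energy here is an electronic energy at ωB97M-V/def2-TZVP on geometries from B3LYP-D3(BJ)/def2-SVP in the gas phase, and a barrier is counted from the reactant at its lowest located minimum. For the saddle point the calculation finds a 57.0 kcal/mol barrier in electronic energy above the reactant at its lowest located minimum at ωB97M-V/def2-TZVP//B3LYP-D3(BJ)/def2-SVP in the gas phase. The blind forecast of 46.0 kcal/mol for the barrier in electronic energy above the reactant at its lowest located minimum at ωB97M-V/def2-TZVP//B3LYP-D3(BJ)/def2-SVP in the gas phase was 11.0 kcal/mol too low.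

Next, the kind of energy. With the zero-point term the figure is a 54.8 kcal/mol barrier in electronic energy with zero-point energy above the reactant at its lowest located minimum at ωB97M-V/def2-TZVP//B3LYP-D3(BJ)/def2-SVP in the gas phase. Then comes a 55.0 kcal/mol barrier in enthalpy above the reactant at its lowest located minimum at ωB97M-V/def2-TZVP//B3LYP-D3(BJ)/def2-SVP in the gas phase. The harmonic treatment gives a 54.6 kcal/mol barrier in free energy (harmonic, 1 atm) above the reactant at its lowest located minimum at ωB97M-V/def2-TZVP//B3LYP-D3(BJ)/def2-SVP in the gas phase. With the low modes handled differently, the entry is a 54.7 kcal/mol barrier in free energy (low modes after Grimme, 1 atm) above the reactant at its lowest located minimum at ωB97M-V/def2-TZVP//B3LYP-D3(BJ)/def2-SVP in the gas phase.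

The standard state of a free energy is the reference condition in which every species is taken to stand, for dissolved species a fixed molar concentration and for gases a fixed pressure.

On the molar scale the harmonic entry is a 54.6 kcal/mol barrier in free energy (harmonic, 1 M) above the reactant at its lowest located minimum at ωB97M-V/def2-TZVP//B3LYP-D3(BJ)/def2-SVP in the gas phase. Its low-mode partner is a 54.7 kcal/mol barrier in free energy (low modes after Grimme, 1 M) above the reactant at its lowest located minimum at ωB97M-V/def2-TZVP//B3LYP-D3(BJ)/def2-SVP in the gas phase.

Now the same geometries under other methods: the barrier in electronic energy above the reactant at its lowest located minimum in the gas phase, always with the saddle point and the minima on both sides as optimised at B3LYP-D3(BJ)/def2-SVP, comes to 55.5 kcal/mol at B3LYP-D3(BJ)/def2-SVP, 54.5 kcal/mol at M06-2X/6-311+G(d,p), 62.8 kcal/mol at PBE0-D3(BJ)/def2-SVP, 64.1 kcal/mol at ωB97X-D/def2-SVP and 57.0 kcal/mol at ωB97M-V/def2-TZVP. Set against the geometry's own level, the first comparison runs like this: in electronic energy in the gas phase, the change from B3LYP-D3(BJ)/def2-SVP to M06-2X/6-311+G(d,p)//B3LYP-D3(BJ)/def2-SVP moves the barrier, counted from the reactant at its lowest located minimum, by 1.0 kcal/mol, which counts as about the same. In electronic energy in the gas phase, the change from B3LYP-D3(BJ)/def2-SVP to PBE0-D3(BJ)/def2-SVP//B3LYP-D3(BJ)/def2-SVP raises the barrier, counted from the reactant at its lowest located minimum, by 7.3 kcal/mol. In electronic energy in the gas phase, the change from B3LYP-D3(BJ)/def2-SVP to ωB97X-D/def2-SVP//B3LYP-D3(BJ)/def2-SVP raises the barrier, counted from the reactant at its lowest located minimum, by 8.6 kcal/mol.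

Where does the step lead? The path closes with a reaction energy in electronic energy between the minima at the two ends of the path at ωB97M-V/def2-TZVP//B3LYP-D3(BJ)/def2-SVP in the gas phase that comes to 25.9 kcal/mol. The geometry's own level has a reaction energy in electronic energy between the minima at the two ends of the path at B3LYP-D3(BJ)/def2-SVP in the gas phase that comes to 31.0 kcal/mol. The two sides show a reaction energy in electronic energy between the separate, relaxed molecules of the two sides at ωB97M-V/def2-TZVP//B3LYP-D3(BJ)/def2-SVP in the gas phase that comes to 26.8 kcal/mol. The blind forecast of -6.0 kcal/mol for the reaction energy in electronic energy between the separate, relaxed molecules of the two sides at ωB97M-V/def2-TZVP//B3LYP-D3(BJ)/def2-SVP in the gas phase was 32.8 kcal/mol too low.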